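How high is the barrier of this step, `c1ccc(C[C@@H:5]([CH2:6][CH:4]=[CH2:2])[CH:7]=[CH2:8])cc1>>c1ccc(C/[CH:5]=[CH:7]/[CH2:8][CH2:2][CH:4]=[CH2:6])cc1`, and how do the bonds stand at its transition state?

Seeing these structures, the forecaster pictured six atoms in a cyclic array: C8, C7, C5, C6, C4 and C2. Let us read the drawing slowly, because everything else grows from it. C5 carries the benzyl group and is joined to both C6 and C7. The bond C6-C5 breaks and C2-C8 forms. C4-C6 and C5-C7 rise to double bonds, while C2-C4 and C7-C8 drop to single bonds.

As drawn, from left to right, this step is a Cope rearrangement.

Now come the forecaster's steps from those structures to a barrier. The forecaster reasoned that the benzyl group on C5 would slightly weaken the breaking bond. It also reasoned that this group would mildly stabilise any partial radical character at that carbon. The barrier should therefore sit somewhat below that of the bare diene. The phenyl ring should exert no strong electronic pull from its seat one carbon away from the reacting atoms. The forecaster reasoned that trading two terminal alkenes for one internal and one terminal alkene would bring a small stabilisation, so the transition state should sit near the middle of the path. The two partial bonds should be nearly equal, with C6-C5 slightly longer than C2-C8 because of the substituent on C5.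

Keep those expectations in mind while we turn to the calculation, starting with the height of the climb. What follows is electronic energy at ωB97M-V/def2-TZVP on geometries from B3LYP-D3(BJ)/def2-SVP in the gas phase, with each barrier counted from the reactant at its lowest located minimum, wherever nothing else is named. The path has a single stage. For the height itself, with the saddle point and the minima on both sides kept as optimised at B3LYP-D3(BJ)/def2-SVP, the barrier in electronic energy above the reactant at its lowest located minimum in the gas phase comes to 32.1 kcal/mol at B3LYP-D3(BJ)/def2-SVP, 35.2 kcal/mol at M06-2X/6-31G(d), 33.4 kcal/mol at PBE0-D3(BJ)/def2-SVP, 38.6 kcal/mol at ωB97X-D/def2-TZVP and 38.3 kcal/mol at ωB97M-V/def2-TZVP. The blind forecast of 32.0 kcal/mol for the barrier in electronic energy above the reactant at its lowest located minimum at ωB97M-V/def2-TZVP//B3LYP-D3(BJ)/def2-SVP in the gas phase came out 6.3 kcal/mol too low. The step as a whole comes with a reaction energy of -0.6 kcal/mol in electronic energy between the reactant and the product, each at its lowest located minimum at ωB97M-V/def2-TZVP//B3LYP-D3(BJ)/def2-SVP in the gas phase.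

Next we look at the geometry of the top of the climb. The optimised saddle point has a chair ring of six reacting atoms and a single imaginary frequency of 503i cm-1. The new bond reaches C2-C8 at 1.55 Å at the product end of the path, and the saddle point has C2-C8 at 2.12 Å at the transition state. The forecast of 1.98 Å for C2-C8 came out 0.14 Å too short, which counts as a hit. The bond that breaks starts from C6-C5 at 1.54 Å at the reactant end of the path, and the saddle point has C6-C5 at 2.08 Å at the transition state. The forecast of 2.05 Å for C6-C5 came out 0.03 Å too short, which counts as a hit. Side by side, C6-C5 at the transition state, 2.08 Å, is shorter than C2-C8, 2.12 Å.

Lengths are one view of the ring, and the electrons give another. The charges are IAO charges and the bond orders are of Wiberg's kind, in the IAO basis, at B3LYP-D3(BJ)/def2-SVP. The saddle point has C2-C8 with a bond order of 0.45 at the transition state and C6-C5 with a bond order of 0.47. On the side of the new double bonds stand C4-C6 with a bond order of 1.43 and C5-C7 with a bond order of 1.39. On the side of the old double bonds stand C2-C4 with a bond order of 1.46 and C7-C8 with a bond order of 1.47.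

Now take the atoms at the ends of the two main bonds, one at a time. For the first joining atom we meet C2 with a charge of -0.30 e at the reactant end of the path, and then C2 with a charge of -0.26 e at the transition state. For its partner we meet C8 with a charge of -0.29 e at the reactant end of the path, and then C8 with a charge of -0.26 e at the transition state. On the breaking side there is C6 with a charge of -0.23 e at the reactant end of the path, and then C6 with a charge of -0.26 e at the transition state. Its partner has C5 with a charge of -0.08 e at the reactant end of the path, and then C5 with a charge of -0.10 e at the transition state.

Last comes the question of where on the path the saddle point stands. C2-C8 has made 45% of its change in bond order, and C6-C5 has made 52% of its change in bond order. On average the two forming and breaking bonds stand at 48% of their change in bond order, and the calculation gives a synchronicity of 0.93 at the transition state. The blind forecast that the transition state would be central holds: the saddle point is central.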